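In `FC(F)(F)c1cccc([C:9]#[N+:7][CH2-:2])c1` the carbon C9 carries an aryl ring with a trifluoromethyl group in the meta position, and C9 is triply bonded to the positively charged N7, whose other neighbour is the negatively charged methylene end C2. In `CN(C)[C:1]#[N:4]` the carbon C1 carries a dimethylamino group and is triply bonded to N4, a terminal nitrogen. The two combine to `CN(C)[C:1]1=[N:4][CH2:2][N:7]=[C:9]1c1cccc(C(F)(F)F)c1`, a ring of five atoms that still holds the aryl ring on C9 and the dimethylamino group on C1. Two bonds form, C9-C1 and C2-N4, and C1-N4 and C9-N7, drawn triple on the left, are drawn double on the right. The step drawn here, read from left to right, is a 1,3-dipolar cycloaddition of a nitrile ylide to a cyano group.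

How high is the saddle point between these two ends? In which kind of energy is that height taken, and from which zero is it counted? Throughout, unless the sentence names something else, read every energy as electronic energy at ωB97M-V/def2-TZVP on geometries from B3LYP-D3(BJ)/def2-SVP in the gas phase and every barrier as measured from the separated molecules. The calculation places the saddle point at a 7.2 kcal/mol barrier at ωB97M-V/def2-TZVP//B3LYP-D3(BJ)/def2-SVP in the gas phase, in electronic energy, above the separated molecules.

The vibrations enter next, and their ground-state term brings an 8.5 kcal/mol barrier at ωB97M-V/def2-TZVP//B3LYP-D3(BJ)/def2-SVP in the gas phase, in electronic energy with zero-point energy, above the separated molecules. The thermal terms then give a 7.9 kcal/mol barrier at ωB97M-V/def2-TZVP//B3LYP-D3(BJ)/def2-SVP in the gas phase, in enthalpy, above the separated molecules. The step to the free energy arrives at a 21.9 kcal/mol barrier at ωB97M-V/def2-TZVP//B3LYP-D3(BJ)/def2-SVP in the gas phase, in free energy (harmonic, 1 atm), above the separated molecules.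

The treatment of low modes after Grimme gives each vibration an entropy between that of a harmonic oscillator and that of a free rotor, closer to the rotor the softer the vibration, while zero-point energy and enthalpy stay harmonic. Under that treatment the count comes to a 22.7 kcal/mol barrier at ωB97M-V/def2-TZVP//B3LYP-D3(BJ)/def2-SVP in the gas phase, in free energy (low modes after Grimme, 1 atm), above the separated molecules. The standard state is the remaining choice, and here the same treatment stands at a 20.8 kcal/mol barrier at ωB97M-V/def2-TZVP//B3LYP-D3(BJ)/def2-SVP in the gas phase, in free energy (low modes after Grimme, 1 M), above the separated molecules. The harmonic treatment has a 20.0 kcal/mol barrier at ωB97M-V/def2-TZVP//B3LYP-D3(BJ)/def2-SVP in the gas phase, in free energy (harmonic, 1 M), above the separated molecules.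

So far every count has started from the separated molecules. Where else can it start? The two partners also form a complex, the minimum at the reactant end of the path, and from that zero the saddle point has a 16.3 kcal/mol barrier at ωB97M-V/def2-TZVP//B3LYP-D3(BJ)/def2-SVP in the gas phase, in electronic energy, above the complex of the two partners. The same zero gives a 17.5 kcal/mol barrier at ωB97M-V/def2-TZVP//B3LYP-D3(BJ)/def2-SVP in the gas phase, in free energy (low modes after Grimme, 1 atm), above the complex of the two partners.

The distance between the two zeros has a figure of its own. Counted from the complex of the two partners the barrier in electronic energy at B3LYP-D3(BJ)/def2-SVP in the gas phase is 11.9 kcal/mol higher than counted from the separated molecules. One caution: in a basis of this size each partner borrows the other's basis functions once the two are close, which lowers the complex and the transition state by a few kcal/mol against the separated molecules (basis-set superposition).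

Where does the step lead? The path shows a -57.0 kcal/mol reaction energy at B3LYP-D3(BJ)/def2-SVP in the gas phase, in electronic energy, between the minima at the two ends of the path. The step closes on a -63.5 kcal/mol reaction energy at ωB97M-V/def2-TZVP//B3LYP-D3(BJ)/def2-SVP in the gas phase, in electronic energy, between the minima at the two ends of the path.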